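`C[C:8](N)=[O:4].O[C:6]#[CH:2]`

Four atoms make up the ring in which the bonds change at the saddle point: C8 and O4 of the amide carbonyl group, C6 and C2 of the alkyne. The partners are `C[C:8](N)=[O:4]` and `O[C:6]#[CH:2]`. C8 carries a methyl group and an amino group. C6 carries a hydroxyl group, and C2 is the end of the alkyne with a hydrogen on it.

Reading the drawn structures forward, two new bonds are needed. C8-C2 forms, and O4-C6 forms. Inside the two partners, C8-O4 drops to a single bond, and C6-C2, a triple bond at the start, is drawn as a double bond at the end. The product is `C[C:8]1(N)[O:4][C:6](O)=[CH:2]1`, an oxygen-containing ring with the methyl and amino groups still on C8 and the hydroxyl group still on C6. All four changes belong to this one step.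

For anyone planning to try such a ring closure, the question is how high the barrier stands. A second question comes with it: how far does that height depend on the level chosen for the energy? The structures of the saddle point and of the minima on both sides were optimised at B3LYP-D3(BJ)/def2-SVP, and every other level only re-evaluates the energy on those structures.

A word on conventions before any energy: what follows is electronic energy at B3LYP-D3(BJ)/def2-SVP in the gas phase wherever nothing else is named, with each barrier counted from the separated molecules. At the level of the geometries itself, the calculation finds a 38.2 kcal/mol barrier in electronic energy above the separated molecules at B3LYP-D3(BJ)/def2-SVP in the gas phase.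

What does the dispersion term contribute here? With that term left out, the result is a 42.3 kcal/mol barrier in electronic energy above the separated molecules at B3LYP/def2-SVP//B3LYP-D3(BJ)/def2-SVP in the gas phase. Set side by side, at B3LYP-D3(BJ)/def2-SVP, in electronic energy, the D3(BJ) dispersion term lowers the barrier, counted from the separated molecules, by 4.1 kcal/mol.

Next come the two levels with the triple-zeta basis set. For the closing of the four reacting atoms, one of them yields a 41.2 kcal/mol barrier in electronic energy above the separated molecules at M06-2X/def2-TZVP//B3LYP-D3(BJ)/def2-SVP in the gas phase. Against the level of the geometries, in electronic energy in the gas phase, the change from B3LYP-D3(BJ)/def2-SVP to M06-2X/def2-TZVP//B3LYP-D3(BJ)/def2-SVP raises the barrier, counted from the separated molecules, by 3.1 kcal/mol.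

The other one returns a 38.8 kcal/mol barrier in electronic energy above the separated molecules at ωB97M-V/def2-TZVP//B3LYP-D3(BJ)/def2-SVP in the gas phase. Held against the starting value, in electronic energy in the gas phase, the change from B3LYP-D3(BJ)/def2-SVP to ωB97M-V/def2-TZVP//B3LYP-D3(BJ)/def2-SVP moves the barrier, counted from the separated molecules, by 0.6 kcal/mol, which counts as about the same.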